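Question: which bonds change in this step, how far does its barrier differ between two kinds of calculation on one set of geometries, where does the step stand among its like, and what is to be allowed for on a next step of its class?

In the reactant `C[CH2:2]CC(N)(O)[CH:8]=[O:5]`, an aldehyde group ends an open chain of five carbons, with C8 as its carbon and O5 as its oxygen. The carbon next to C8 bears an amino group and a hydroxyl group. C2 is a methylene carbon between a methyl group and another methylene group, and H2 is one of its two hydrogens. The step as drawn is `C[CH2:2]CC(N)(O)[CH:8]=[O:5]>>C[CH:2]1CC(N)(O)[CH:8]1[OH:5]`. Steps of two public data sets, computed anew, with the same pattern of forming, breaking and order-changing bonds between the same elements make up its class.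

Four atoms react: C2, H2, C8 and O5. Two carbons lie between C2 and C8 in the chain: the methylene group and the carbon with the amino and hydroxyl groups. Two bonds form and one breaks: C2-C8 forms, O5-H2 forms, and C2-H2 breaks. C8-O5 drops to a single bond. H2 thus passes from carbon to oxygen in the same step in which the chain closes. At the saddle point, C2, H2, O5 and C8 form a ring of four atoms.

The product `C[CH:2]1CC(N)(O)[CH:8]1[OH:5]` has a new carbon ring of four members. In it, C2 bears the methyl group and one hydrogen, and C8 bears a hydroxyl group, made of O5 and the former H2, and its own hydrogen.

Counted from the minimum at the reactant end of the path: electronic energies, gas phase, geometries from B3LYP-D3(BJ)/def2-SVP throughout. This step's barrier is 84.7 kcal/mol at B3LYP/def2-SVP and 84.6 kcal/mol at B3LYP-D3(BJ)/def2-SVP: it moves by -0.1 kcal/mol. Over 95 steps of the class, computed alike, that change has a median of -0.5 kcal/mol; its middle eight tenths run from -1.4 kcal/mol to 0.0 kcal/mol: this step lies inside that span. The class's median move, -0.5 kcal/mol, is small: what counts on a next step of this class computed alike is the allowance: the barrier at B3LYP/def2-SVP with the median added came within 0.9 kcal/mol of the barrier at B3LYP-D3(BJ)/def2-SVP in eight of ten or more of these steps. For this step the sum is 84.2 kcal/mol and the barrier at B3LYP-D3(BJ)/def2-SVP 84.6 kcal/mol: 0.4 kcal/mol apart, within the allowance; without the median added the miss is 0.1 kcal/mol; this step is itself among the 95 steps counted.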